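I begin with the drawing the forecaster had, and nothing else: `C[CH:3]=[N+:4]=[N-:2].Clc1ccccc1C[C:9]#[CH:5]>>C[C@@H:3]1[N:4]=[N:2][CH:5]=[C:9]1Cc1ccccc1Cl`. The forecaster thought of C3 as the nucleophilic end of the diazo unit and of N2 as the electrophilic end. Now I name what is on the page. As drawn, from left to right, this step is a 1,3-dipolar cycloaddition of a diazo compound to an alkyne. Partner A is `C[CH:3]=[N+:4]=[N-:2]`, which bears N2, C3 and N4, and partner B is `[CH:5]#[C:9]Cc1ccccc1Cl`, which bears C5 and C9.

I read the atoms one by one. C3 carries a methyl group and a hydrogen, and it is double-bonded to N4. N4 is bonded to N2, the end of the chain. C5 is the terminal alkyne carbon with its hydrogen. C9 is the inner alkyne carbon, and it holds the methylene arm that leads to the chlorinated benzene ring. Two bonds form: C3-C9 and N2-C5. That closes a ring of five atoms: C3, N4, N2, C5 and C9. C3-N4 drops to a single bond, and C9-C5 drops to a double bond. The bookkeeping is done.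

Now the forecast, one step at a time. The forecaster judged the pairing of a diazo compound with a plain alkyne to be mismatched. It reasoned that the barrier should be higher than with an electron-poor alkyne. The forecaster expected the two new bonds to be unequal at the transition state. It expected C3-C9 to be the more developed bond, with N2-C5 trailing. The forecaster reasoned that carbon-carbon bond formation would be the stronger driving interaction. C3-C9 would then be the shorter of the two contacts, and N2-C5 would be the longer. The forecaster expected the alkyne to stay largely linear and the diazo unit to be only slightly bent. It expected the closure to be exothermic. The forecaster concluded that such a closure with such a barrier would have an early transition state.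

Now I open the calculation. I go to the saddle point and look at the carbon-carbon contact. The optimised structure has C3-C9 at 2.27 Å at the transition state. The forecast of 2.25 Å for C3-C9 turned out 0.02 Å too short, which counts as a hit. Then the contact on the nitrogen side. Here the calculation has N2-C5 at 2.31 Å. As for the nitrogen-carbon distance, the forecast of 2.40 Å for N2-C5 turned out 0.09 Å too long, which counts as a hit. I want a yardstick for those two distances. The closed ring has C3-C9 at 1.50 Å at the product end of the path and N2-C5 at 1.43 Å.

Next I leave distances behind. By bond order is meant the Wiberg bond order in the IAO basis, by charge the IAO charge, at B3LYP-D3(BJ)/def2-SVP. In the saddle point I count C3-C9 with a bond order of 0.30 at the transition state and N2-C5 with a bond order of 0.26. C3-C9 has made 29% of its change in bond order, and N2-C5 has made 24% of its change in bond order. The two forming bonds have made 27% of their change in bond order on average, with a synchronicity of 0.89 at the transition state. The bonds already present in the partners appear as C3-N4 with a bond order of 1.30 at the transition state, C9-C5 with a bond order of 2.56 and N4-N2 with a bond order of 2.28. And the path as a whole? Along the path the bonds change in one stage. The blind forecast that the transition state would be early holds: the transition state is early.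

Last come the energies. Unless the sentence names something else, read every energy as electronic energy at ωB97M-V/def2-TZVP on geometries from B3LYP-D3(BJ)/def2-SVP in the gas phase and every barrier as measured from the separated molecules. Over the whole step, the calculation has a reaction energy of -58.7 kcal/mol between the separate, relaxed molecules of the two sides, in electronic energy at ωB97M-V/def2-TZVP//B3LYP-D3(BJ)/def2-SVP in the gas phase. Now the climb to the saddle point. What does each partner pay? The electronic distortion energy of partner B at B3LYP-D3(BJ)/def2-SVP in the gas phase, 11.4 kcal/mol, is smaller than that of partner A, 16.3 kcal/mol. The 16.3 kcal/mol of electronic energy to distort partner A, the 11.4 kcal/mol of electronic energy to distort partner B and the electronic interaction energy of -17.5 kcal/mol between them add up to the barrier of 10.2 kcal/mol in electronic energy above the separated molecules at B3LYP-D3(BJ)/def2-SVP in the gas phase. One more number remains. The step carries a barrier that comes to 14.3 kcal/mol above the separated molecules, in electronic energy at ωB97M-V/def2-TZVP//B3LYP-D3(BJ)/def2-SVP in the gas phase. The blind forecast of 16.0 kcal/mol for the barrier in electronic energy above the separated molecules at ωB97M-V/def2-TZVP//B3LYP-D3(BJ)/def2-SVP in the gas phase turned out 1.7 kcal/mol too high, which counts as a hit.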